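Which bonds change in this step, and what is its barrier?

Start with the groups on the reacting atoms, as the reaction is drawn: `Fc1ccc([C:9](=[CH2:2])[N-:1][N+:5]#[C:4]c2ccccc2)cc1>>Fc1ccc([C:9]2=[N:1][N:5]=[C:4](c3ccccc3)[CH2:2]2)cc1`. The step drawn here, read from left to right, is a 1,5-electrocyclisation of an N-vinyl nitrile imine.

The reactant is an open chain, and five of its atoms take part. At one end stands C2, a methylene end with two hydrogens, joined by a double bond to C9. C9 carries the para-fluorophenyl group and a single bond to N1. N1 bears the formal negative charge and has just two neighbours, C9 and N5. N5 bears the formal positive charge and is joined by a triple bond to C4. C4, at the other end of the chain, carries a plain phenyl group. Read along the chain, the sequence is C2, C9, N1, N5, C4, and the two end atoms, C2 and C4, share no bond in the reactant.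

Now set the two sides against each other. Four bonds change, and one of them is new: C4-C2 forms and joins the two ends of the chain. C9-C2 drops to a single bond. N1-C9 rises to a double bond. C4-N5 gives up its triple bond and stands as a double bond on the product side. The bond between the two nitrogens is drawn single on both sides, and both hydrogens stay on C2.

What is new in the product is a five-membered ring of three carbons and two nitrogens, free of formal charges, with C2 as its methylene between C9 and C4, and the two aromatic groups still on C9 and C4.

Barriers from the reactant at its lowest located minimum, in electronic energy, in the gas phase, on geometries optimised at B3LYP-D3(BJ)/def2-SVP. Between B3LYP-D3(BJ)/def2-SVP and ωB97M-V/def2-TZVP this step's barrier moves by -3.2 kcal/mol: from 15.8 kcal/mol to 12.6 kcal/mol. The class's own record, 100 steps computed alike: a median move of -3.4 kcal/mol, eight of ten from -4.6 kcal/mol to -2.9 kcal/mol: this step lies inside that span. A next step of this class computed alike: its barrier at B3LYP-D3(BJ)/def2-SVP plus the class's median, give or take 1.2 kcal/mol, is what to expect at ωB97M-V/def2-TZVP: it held in eight of ten or more of these steps. On this step itself 15.8 kcal/mol with the median added gives 12.4 kcal/mol, 0.2 kcal/mol from the 12.6 kcal/mol at ωB97M-V/def2-TZVP: within that allowance; taken as it is, the barrier at B3LYP-D3(BJ)/def2-SVP misses that at ωB97M-V/def2-TZVP by 3.2 kcal/mol; this step is itself among the 100 steps counted.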